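`[CH2:4]=[S+:7][O-:3].C/[CH:1]=[CH:8]\c1cc(F)cc(F)c1`

Start with the ring: the reacting atoms form a ring of five atoms, and those atoms are C4, S7 and O3 from the sulfine, with C1 and C8 from the alkene. Here is the step as drawn, with labels on the reacting atoms: `[CH2:4]=[S+:7][O-:3].C/[CH:1]=[CH:8]\c1cc(F)cc(F)c1>>C[C@@H:1]1[O:3][S:7][CH2:4][C@@H:8]1c1cc(F)cc(F)c1`. As drawn, from left to right, this step is a 1,3-dipolar cycloaddition of a sulfine (a thiocarbonyl oxide) to an alkene.

Reading the left side, atom by atom. In the sulfine, C4 is a methylene end joined to S7 by a double bond. S7 carries the formal positive charge and is joined to O3, which carries the formal negative charge. So this three-atom unit has carbon at one terminus and oxygen at the other. In the alkene, C1 and C8 start out joined by the double bond. C1 bears the methyl group, and C8 bears the phenyl ring with its two fluorines.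

Two bonds form. C4-C8 joins the methylene end to the alkene carbon that carries the ring, and O3-C1 joins the oxygen to the alkene carbon that carries the methyl group. In the drawn product the ring runs C1, O3, S7, C4, C8 and back to C1, five members in all. C4-S7 drops to a single bond, and C8-C1 drops to a single bond too. For the shape of the transition state, one word goes in these notes: endo, with methyl as the reference group.

Now the path. Conventions for the numbers to come: barriers are counted from the complex of the two partners; unless something else is named they are given in electronic energy, in the gas phase, at B3LYP-D3(BJ)/def2-SVP. For the bonds, the bond orders are of Wiberg's kind, in the IAO basis.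

The pairs to watch along the path are C4 with C8 and O3 with C1: at 3% of the stretch of the path in which the bonds change the electronic energy at B3LYP-D3(BJ)/def2-SVP in the gas phase is 7.8 kcal/mol above the complex of the two partners, with C4-C8 at 2.73 Å (bond order 0.05), O3-C1 at 2.55 Å (0.06).

How high does the energy go at the transition state? The climb comes out as a 16.8 kcal/mol barrier in electronic energy above the complex of the two partners at B3LYP-D3(BJ)/def2-SVP in the gas phase. Next to it, the calculation has a 24.5 kcal/mol barrier in electronic energy above the complex of the two partners at ωB97M-V/def2-TZVP//B3LYP-D3(BJ)/def2-SVP in the gas phase.

Where on the path does the transition state lie? The transition state lies at 43% of the stretch of the path in which the bonds change. Judged by how far the bond changes have come, the transition state is early. The path has a single stage.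

What do C4-C8 and O3-C1 look like further along the path? In the calculation, at 76% of the stretch of the path in which the bonds change the electronic energy at B3LYP-D3(BJ)/def2-SVP in the gas phase is 1.5 kcal/mol below the complex of the two partners, with C4-C8 at 1.83 Å (bond order 0.83), O3-C1 at 1.86 Å (0.71).

At 76% of that stretch the path is not yet at its end: the energy there lies 33.4 kcal/mol above the minimum at the product end of the path. The computed step as a whole has a reaction energy in electronic energy between the minima at the two ends of the path at B3LYP-D3(BJ)/def2-SVP in the gas phase that comes to -34.9 kcal/mol. Oxidised sulfur needs a larger basis than def2-SVP. With the geometries unchanged, a better level, ωB97M-V/def2-TZVP, gives this step a reaction energy of -30.1 kcal/mol.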